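Problem. The bicyclic ether `C=C(N)C12COC1C2` rearranges to the vinyl epoxide `C=C(N)C(=C)C1CO1` in a single step, written with labels as `C=C(N)[C:3]12[CH2:6][CH:2]1O[CH2:8]2>>C=C(N)[C:3](=[CH2:6])[CH:2]1O[CH2:8]1`. How high is the barrier of this step, and how long are the two breaking bonds and the forming bond at the transition state? For the convention, the level is B3LYP-D3/TZVP in the gas phase and the energies are given in electronic energy, unless something else is named; a barrier is counted from the reactant as the data set optimised it on its own. Bond orders and charges are ours, at B3LYP-D3(BJ)/def2-SVP on the geometries of the RGD1 data set; the energies are that set's own, at B3LYP-D3/TZVP; the set assigned the saddle point to this reaction with a trained classifier, and it reports no path followed from it at a DFT level. The data set lists this step in the opposite direction: the side told here as the reactant is the one that it lists as the product, and the barrier told here is counted from the data set's own energies of the saddle point and of that side.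

Solution. The structures are read before any number is asked for. In the reactant C3 and C2 are bonded to each other and belong to two rings at once: a three-membered ring made of C3, C6 and C2, and a four-membered ring made of C3, C2, the oxygen atom and C8. C3 also bears the aminovinyl group, which is drawn the same on both sides. In the product C6 is a terminal methylene carbon bonded to C3 alone, and C8 sits in a three-membered ring with C2 and the oxygen atom. Setting the two drawings side by side gives the list of changes. C2-C6 breaks, which opens the carbocycle. C8-C3 breaks, which opens the four-membered ring. C2-C8 forms, so a three-membered ether ring closes. C3-C6 rises to a double bond. The four atoms C2, C3, C6 and C8 carry all of these changes, and they form the four-membered ring of reacting atoms at the transition state.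

The questions that remain are how stretched the two breaking bonds are at the saddle point, how close C8 has come to C2, and what this costs in energy. The forecaster mistook C2-C6 for the weakest and most bent bond of the reactant (the weakest is in fact C2-C3, shared by both rings), and so reasoned that C2-C6 should be the more stretched of the two breaking bonds. It expected C8-C3 to be stretched to a smaller degree, since it belongs to the four-membered ring. On the energy, the forecaster argued that the aminovinyl group on C3 would spread out any electron deficiency or unpaired character arising there, and that the oxygen on C2 should steady the other partly formed centre. The forecaster concluded that the barrier should be kept up by two partly broken bonds but brought down by these two helpers.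

For the geometry of the saddle point the calculation gives 2.16 Å for C2-C6 and 2.13 Å for C8-C3 and 2.13 Å for C2-C8 at the transition state. On the bond of the three-membered ring: the forecast of 2.15 Å for C2-C6 is 0.01 Å shorter than the calculated value and counts as a hit. On the bond of the four-membered ring: the forecast of 2.05 Å for C8-C3 is 0.08 Å shorter than the calculated value and counts as a hit.

Distances alone do not tell how much bonding remains, and for that the bond orders are consulted; by bond order is meant the Wiberg bond order in the IAO basis, by charge the IAO charge, at B3LYP-D3(BJ)/def2-SVP on the data set's geometries. The calculation finds C2-C6 with a bond order of 0.39 at the transition state and C8-C3 with a bond order of 0.46. The closing contact appears as C2-C8 with a bond order of 0.14, and the bond that becomes the double bond as C3-C6 with a bond order of 1.38. Expressed as shares of the whole change, C2-C6 has made 60% of its change in bond order, and C8-C3 has made 53% of its change in bond order. For the forming bond, C2-C8 has made 14% of its change in bond order. Comparing each breaking bond with the forming one: at the transition state, C2-C6 is further along than C2-C8, and at the transition state, C8-C3 is further along than C2-C8. Averaged over these bonds, the three forming and breaking bonds have made 42% of their change in bond order on average at the transition state, and the saddle point is central.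

The energy comes next. For the climb the calculation gives a barrier in electronic energy at B3LYP-D3/TZVP in the gas phase (above the reactant as the data set optimised it on its own) that comes to 68.3 kcal/mol. On the height of the barrier: the blind forecast of 36.0 kcal/mol for the barrier in electronic energy at B3LYP-D3/TZVP in the gas phase (above the reactant as the data set optimised it on its own) lies 32.3 kcal/mol under the calculated value. Between the two sides the calculation gives a reaction energy of -14.3 kcal/mol in electronic energy at B3LYP-D3/TZVP in the gas phase (between the molecules of the two sides, each as the data set optimised it on its own). For the back reaction, from the epoxide, it gives an 82.6 kcal/mol reverse barrier in electronic energy at B3LYP-D3/TZVP in the gas phase (above the product as the data set optimised it on its own).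

In short: a barrier of 68.3 kcal/mol in electronic energy at B3LYP-D3/TZVP in the gas phase (above the reactant as the data set optimised it on its own); C2-C6 at 2.16 Å and C8-C3 at 2.13 Å and C2-C8 at 2.13 Å at the transition state.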